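`O=[C:10]1[O:4][C@H:1]2[CH:7]=[CH:11][C@:3]1(Cl)[C:9](C1CC1)=[CH:6]2`

Chlorine sits on C3 and a cyclopropyl group on its neighbour C9 in the reaction as drawn: `O=[C:10]1[O:4][C@H:1]2[CH:7]=[CH:11][C@:3]1(Cl)[C:9](C1CC1)=[CH:6]2>>O=[C:10]=[O:4].Cl[c:3]1[cH:11][cH:7][cH:1][cH:6][c:9]1C1CC1`. The step drawn here, read from left to right, is a retro-Diels-Alder loss of carbon dioxide from the bicyclic adduct of a 2-pyrone and an alkyne. Of the other atoms that react, C1 bears one hydrogen and is joined to the ring oxygen O4, while C10 is a carbonyl carbon lying between O4 and C3. C3 and C1 are the two bridgeheads of the reactant, and three two-atom bridges run between them: C11 and C7 with their double bond, C9 and C6 with theirs, and the ester link of C10 and O4. Every ring in the bicycle has six members. On the product side stand two separate molecules. One is carbon dioxide, made up of C10, O4 and the carbonyl oxygen; its O4-C10 bond gains double-bond character. The other is a chlorobenzene with a cyclopropyl group on the ring carbon next to chlorine, and its ring is made up of C3, C11, C7, C1, C6 and C9. Gone from the reactant are C3-C10 and C1-O4, the two bonds that tied the ester link to the bridgeheads. No new bond joins atoms that were apart in the reactant. One set of geometries, optimised at B3LYP-D3(BJ)/def2-SVP, serves both levels; the comparison is of electronic energies in the gas phase; each reaction energy is taken between the separate, relaxed molecules of the two sides. This step's reaction energy reads -50.3 kcal/mol at B3LYP-D3(BJ)/def2-SVP and -55.9 kcal/mol at B3LYP-D3(BJ)/def2-TZVP: the reaction energy shifts by -5.6 kcal/mol. Within the class, over 367 counted steps, the median shift is -5.2 kcal/mol and eight of ten fall between -6.1 kcal/mol and -4.8 kcal/mol; this step, one of those counted, lies inside that span. For a further step of this class, take 5.2 kcal/mol off the value at B3LYP-D3(BJ)/def2-SVP, and the result estimates that step's reaction energy at B3LYP-D3(BJ)/def2-TZVP; 0.9 kcal/mol is the margin, that span's farthest reach from its median; such a margin covers the move from one level to the other and says nothing of the error left at the second. Applied to this step, the rule turns -50.3 kcal/mol into -55.5 kcal/mol (less 5.2 kcal/mol); the calculation at B3LYP-D3(BJ)/def2-TZVP has -55.9 kcal/mol; the difference, 0.4 kcal/mol, is inside the margin. This step's reaction energy is better taken from ωB97M-V/def2-TZVP, which on the same geometries gives -46.4 kcal/mol.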